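Start with the bonds, and read them off this reaction: `CCOC(=O)[C:1]#[N+:3][O-:5].C[C:2]#[CH:4]>>CCOC(=O)[c:1]1[n:3][o:5][cH:4][c:2]1C`. C1-C2 and O5-C4 have to form, and the drawing breaks no bond outright. Which atoms carry those two new bonds? On the left stands `CCOC(=O)[C:1]#[N+:3][O-:5]`: C1 carries the ester group and is triple-bonded to N3, and N3 carries O5, with a formal plus charge on N3 and a formal minus charge on O5. The two ends of that chain, C1 and O5, are the atoms that take up the new bonds. The other reactant is `[CH:4]#[C:2]C`: C2 carries the methyl group, C4 carries the hydrogen, and C2-C4 is a triple bond.

What do you get when you join the atoms as labelled? C1 goes to C2 and O5 goes to C4. N3 already links C1 and O5, so a ring closes. Its drawn form is `CCOC(=O)[c:1]1[n:3][o:5][cH:4][c:2]1C`, a five-membered ring that bears the ester group and the methyl group on neighbouring carbons. Check the connections for yourself: C1 is bonded to N3 and to C2, C4 is bonded to O5 and to C2, and N3 is bonded to O5. The formal charges on N3 and O5 are gone in that drawing.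

The step drawn here, read from left to right, is a 1,3-dipolar cycloaddition of a nitrile oxide to an alkyne.

Three things stay open for you to follow along the path: where the transition state lies, how high it stands, and how far the forming bonds have come there. Two conventions for the numbers come next. The level is B3LYP-D3(BJ)/def2-SVP in the gas phase, the energies are given in electronic energy and a barrier is counted from the complex of the two partners, unless something else is named. Charges are IAO charges and bond orders are Wiberg bond orders in the IAO basis.

Now keep your eye on C1, C2, O5 and C4. Where does the transition state lie? The transition state is reached at 23% of the stretch of the path in which the bonds change. For C1-C2 and O5-C4, the point at 23% of the stretch of the path in which the bonds change has an electronic energy at B3LYP-D3(BJ)/def2-SVP in the gas phase of 16.3 kcal/mol above the complex of the two partners, with 2.26 Å for C1-C2 (bond order 0.26), 2.35 Å for O5-C4 (0.20).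

How high is that climb? The calculation gives a 16.3 kcal/mol barrier at B3LYP-D3(BJ)/def2-SVP in the gas phase, in electronic energy, above the complex of the two partners. Beside it stands an 18.9 kcal/mol barrier at ωB97M-V/def2-TZVP//B3LYP-D3(BJ)/def2-SVP in the gas phase, in electronic energy, above the complex of the two partners.

How far have the two forming bonds come at the transition state? The two forming bonds have made 19% of their change in bond order at the transition state, on average: by that measure (under 40% early, over 60% late) it is early; where it lies on the way, in per cent of the stretch, is another measure.

Along the path the bonds change in one stage.

Then take C1-C2 and O5-C4 again: the point at 73% of the stretch of the path in which the bonds change has an electronic energy at B3LYP-D3(BJ)/def2-SVP in the gas phase of 30.2 kcal/mol below the complex of the two partners, with 1.64 Å for C1-C2 (bond order 0.98), 1.82 Å for O5-C4 (0.78). From the point at 73% of that stretch the energy has 46.6 kcal/mol yet to fall to the minimum at the product end of the path. The step has a reaction energy of -76.8 kcal/mol at B3LYP-D3(BJ)/def2-SVP in the gas phase, in electronic energy, between the minima at the two ends of the path.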